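Start with the bonds that change in this step:

`[RhH:5]<-1(<-[C-:4]#[O+])(<-[P](C(C)C)(C(C)C)C(C)C)(<-[CH:1](C[C@H]2OC([C@H]([C@@H]2CC=C)Sc2ccccc2)=O)=[CH2:3]1)<-[C-]#[O+]>>[Rh:5](<-[P](C(C)C)(C(C)C)C(C)C)(<-[C-]#[O+])([C@H:1]([CH3:3])C[C@@H]1[C@@H](CC=C)[C@H](Sc2ccccc2)C(=O)O1)<-[C-:4]#[O+]`

In the drawing C3-H5 forms while Rh5-H5 and Rh5-C3 break. The change drawn is an insertion of an alkene into a rhodium-hydrogen bond that gives the branched alkyl. At the start Rh5 bears triisopropylphosphine and two carbon monoxide ligands. The same metal also holds H5 and, side-on, the alkene of C1 and C3, whose chain runs through a methylene to a lactone ring bearing an allyl group and a phenylthio group. The neural network potential OrbMol v2 provided both geometries and energies. A forecaster went first, with a note on the starting form, the drawing and the kind of step in hand, and no number.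

The forecaster pictured a crowded metal centre and reasoned that the alkene had to rotate first, bringing C3 next to H5 in the coordination plane, a turn that cost part of the barrier but also poised the hydrogen for transfer. It judged that the carbon monoxide ligands, as strong acceptors of electrons from the metal, weakened the alkene's hold and left the hydride fairly mobile, and it expected an easy insertion with a fairly low barrier rather than a high one. It sent the hydrogen to the terminal carbon C3 and left the metal on the substituted carbon C1. It thought this branched alkyl pushed the lactone-bearing chain toward the large phosphine and the carbonyls, which added some cost at the transition state and limited the stability of the end. It pictured the end as an open alkyl, perhaps helped by a weak contact from the new methyl group or a nearby hydrogen. It weighed the new carbon-hydrogen bond against the lost pi bond and the lost coordination, and it expected only a mild release of energy. It saw the saddle point as early and hydride-like, with Rh5-H5 stretched only a little and C3-H5 still long.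

Now the calculation. OrbMol v2 imitates ωB97M-V/def2-TZVPD; a small network taught at that level on like steps corrected its electronic energies. At the start the alkene lies across the line from Rh5 to H5, so its turn is part of the climb. Barriers count from the starting minimum, in gas-phase electronic energy. The calculation found a saddle point 15.2 kcal/mol above the start. The barrier comes from a single starting conformer. The guess of 12.0 kcal/mol for the barrier was 3.2 kcal/mol too low. Turn next to the end of the step. The end lies 4.7 kcal/mol below the start. On end minus start the forecaster gave -6.0 kcal/mol, which is 1.3 kcal/mol too low.

Now read the bonds, the moving hydrogen first. Before the step Rh5-H5 is 1.56 Å, at the transition state 1.62 Å, and the guess of 1.65 Å for Rh5-H5 at the saddle point was 0.03 Å too long. C3-H5 is 1.59 Å in the transition structure and 1.09 Å after the step. The guess of 1.68 Å for C3-H5 at the transition state came out 0.09 Å too long. The metal's hold on the alkene carbons comes next. Rh5-C3 stands at 2.25 Å at the saddle, and Rh5-C1 stands at 2.13 Å at the saddle point. Before the step C1-C3 is 1.39 Å, at the saddle point 1.43 Å, after the step 1.53 Å. Then the angles. The angle C1-Rh5-H5 is 76° at the saddle point, and the angle Rh5-H5-C3 measures 89° at the saddle. One carbonyl carbon, C4, stays on the metal throughout. Before the step Rh5-C4 is 1.92 Å, at the saddle point 1.96 Å. Keep these conditions in mind when you reuse the figures. Zero-point energy is left out of the electronic energies, while a hydrogen moves in this step. Forms with the ligands rearranged were not computed.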